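The bonds to be made and broken in `c1cc([N+:2]([BH3-:6])=[CH2:9])co1>>c1cc([N:2]([BH2:6])[CH3:9])co1` are H6-C9, which forms, and B6-H6, which breaks. As drawn, from left to right, this step is a hydride shift from boron to carbon in the Lewis adduct of a borane and an imine. The step starts from the Lewis adduct of the borane and the imine, and the B-N bond stays; the saddle point and the path are computed here for that adduct alone, in the gas phase. The reactant `[BH3-:6][N+:2](=[CH2:9])c1ccoc1` has a nitrogen, N2, with three bonded partners: a furan ring carbon separated from the ring oxygen by one carbon, the boron B6, and the methylene carbon C9, joined to N2 by a double bond. N2 bears the formal positive charge and B6 the formal negative charge. B6 carries three hydrogens, H6 among them, and C9 carries two. C9-N2 drops to a single bond. In the product `[BH2:6][N:2]([CH3:9])c1ccoc1`, C9 is a methyl carbon that bears the former H6, B6 carries two hydrogens, and neither N2 nor B6 bears a formal charge. Measured from the reactant at its lowest located minimum, the two barriers share one level, B3LYP-D3(BJ)/def2-SVP in the gas phase, which also gave geometries and harmonic frequencies; in this class one molecule passes through the saddle point. To the electronic barrier is added the change in zero-point energy, the energy that a molecule's vibrations keep even at absolute zero. A barrier of 27.4 kcal/mol with zero-point energy stands beside this step's electronic barrier of 29.0 kcal/mol: the correction is -1.6 kcal/mol. 108 steps counted for the class: a median correction of -1.4 kcal/mol, four in five between -1.7 kcal/mol and -0.9 kcal/mol; this step's correction lies inside that range. Expect a further step's barrier with zero-point energy to be its electronic barrier less 1.4 kcal/mol, with a margin of 0.5 kcal/mol, as in at least four of five counted steps of the class. For this step the median correction gives 27.6 kcal/mol, the computed barrier 27.4 kcal/mol: a gap of 0.2 kcal/mol, inside the margin.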